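The forecaster could see the drawn structures, the bonds that change, the level and the medium; it could see no number of the calculation. The reactant `CN(C)C(=O)[C@H:3]1[CH2:7][C:9](=O)[O:2]1` holds a four-membered ring. Its ring atoms are C3, C7, C9 and O2, with an exocyclic carbonyl oxygen on C9 and the dimethylamide group on C3. C7 is the ring methylene. The products are the alkene `C=CC(=O)N(C)C` and carbon dioxide `O=C=O`. The labelled reaction is `CN(C)C(=O)[C@H:3]1[CH2:7][C:9](=O)[O:2]1>>CN(C)C(=O)[CH:3]=[CH2:7].O=[C:9]=[O:2]`. C7-C9 breaks, C3-O2 breaks, C7-C3 rises to a double bond and O2-C9 rises to a double bond.

What would someone holding only these drawings make of the motion? The forecaster reasoned that both ring bonds would open in one concerted motion and that the two would stretch unequally. The forecaster argued that the carbon-oxygen bond should stretch further than the carbon-carbon bond, since it would be the weaker and more polar of the two. The forecaster thought that both bonds would be stretched past their reactant lengths.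

What should the climb cost? The forecaster reasoned that the barrier would be set by two bonds breaking with no new bond forming in the same motion. It argued that the amide carbonyl would withdraw electrons and give no help with positive character at C3. It reasoned that the amide carbonyl should offer a little stabilisation by conjugation with the forming double bond. The forecaster concluded that the barrier would sit slightly below that of a ring lacking the group.

What would the transition state look like as a whole? The forecaster judged that neither fragment would yet have relaxed toward its product form. It concluded that the transition state would be central, with the unequal stretching confined to the bond lengths.

How high is the barrier? Unless something else is named, an energy here is an electronic energy at ωB97M-V/def2-TZVP on geometries from B3LYP-D3(BJ)/def2-SVP in the gas phase, and a barrier is counted from the minimum at the reactant end of the path. In the calculation, the barrier in electronic energy above the minimum at the reactant end of the path in the gas phase, always with the saddle point and the minima on both sides as optimised at B3LYP-D3(BJ)/def2-SVP, comes to 38.4 kcal/mol at B3LYP-D3(BJ)/def2-SVP, 45.8 kcal/mol at M06-2X/def2-TZVP, 41.6 kcal/mol at PBE0-D3(BJ)/def2-TZVP, 43.7 kcal/mol at ωB97X-D/def2-TZVP and 44.5 kcal/mol at ωB97M-V/def2-TZVP. The blind forecast of 40.0 kcal/mol for the barrier in electronic energy above the minimum at the reactant end of the path at ωB97M-V/def2-TZVP//B3LYP-D3(BJ)/def2-SVP in the gas phase came out 4.5 kcal/mol too low.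

What separates the two ends of the path? The computed step has a reaction energy in electronic energy between the minima at the two ends of the path at ωB97M-V/def2-TZVP//B3LYP-D3(BJ)/def2-SVP in the gas phase that comes to -13.4 kcal/mol.

What do the two ring bonds measure? Take the carbon-carbon bond of the ring. The optimised structures have C7-C9 measuring 1.52 Å at the reactant end of the path and C7-C9 measuring 1.79 Å at the transition state. The forecast of 1.95 Å for C7-C9 came out 0.16 Å too long.

Now the carbon-oxygen bond. The calculation has C3-O2 measuring 1.47 Å at the reactant end of the path and C3-O2 measuring 2.14 Å at the transition state. The forecast of 2.10 Å for C3-O2 came out 0.04 Å too short, which counts as a hit.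

What motion carries the system across the saddle point? Its computed structure has a single imaginary frequency of 839i cm-1. C7-C9 makes up 73% of the stretching of the two breaking bonds in the imaginary mode, and C3-O2 makes up 27% of the stretching of the two breaking bonds in the imaginary mode. How many stages does the path have? The path has a single stage.

What do the bonds look like in terms of order? The bond orders are of Wiberg's kind, in the IAO basis and the charges are IAO charges, at B3LYP-D3(BJ)/def2-SVP. For the two bonds that break, the structure has a C7-C9 bond order of 0.55 at the transition state and a C3-O2 bond order of 0.21. The two remaining bonds carry a C7-C3 bond order of 1.29 and an O2-C9 bond order of 1.46. At the transition state, C7-C9 is less advanced than C3-O2.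

Where does the charge sit on the atoms bound for carbon dioxide? The ring oxygen appears as O2 with a charge of -0.38 e at the reactant end of the path and O2 with a charge of -0.52 e at the transition state. Its carbonyl neighbour appears as C9 with a charge of 0.53 e at the reactant end of the path and C9 with a charge of 0.59 e at the transition state.

Where does the transition state stand along the path? C7-C9 has covered 42% of the way to its product bond order, and C3-O2 has covered 77% of the way to its product bond order. The two breaking bonds have made 59% of their change in bond order on average. The blind forecast that the transition state would be central holds: this is a central transition state.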